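How high is the barrier for moving one hydrogen from rhodium to carbon in this complex? The step reads as follows. `[RhH2+:5]<-1<-2(<-[CH2:2]=[CH:1]1CC1C(=O)c3c(cccc3)C1=O)(<-[P:6](CC[P:4]2(C)C)(C)C)<-[OH]C>>[RhH+:5]<-1([C@@H:1]([CH3:2])CC2C(c3ccccc3C2=O)=O)(<-[OH]C)<-[P:4](CC[P:6]1(C)C)(C)C` The origin of both geometries and energies is the neural network potential OrbMol v2. An arrow shows a ligand atom that lends electrons to the metal, and arrows from neighbouring carbons stand for one side-on hold. What happens here is a hydride shift from a cationic rhodium dihydride to the end carbon of a bound alkene. The ligands of Rh5 at the start include bis(dimethylphosphino)ethane and methanol. The diphosphine closes a five-membered ring with Rh5 through P4 and P6, and the methanol sits on the metal through its oxygen. Besides H5, Rh5 carries a second hydride, which stays in place through the step. The alkene C1-C2 sits side-on at Rh5, with C2 as its terminal methylene carbon. C1 carries a methylene group that leads to the carbon between the two ketone groups of a five-membered ring, and that ring is fused to a benzene ring. The complex holds one positive charge, and the counterion was left out. C2-H5 forms, and Rh5-H5 and Rh5-C2 pass into an agostic contact. In the drawing of the end, C1 stands on Rh5 by a single bond and carries the new methyl group.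

Must the alkene turn before H5 can move? How far do the metal contacts stretch along the path? What holds the new methyl group once the step is over? At the start the alkene is already lined up with the bond from Rh5 to H5. Rh5-H5 moves from 1.58 Å through 1.64 Å at the saddle point to 1.86 Å. Rh5-C2 moves from 2.28 Å before the step to 2.25 Å in the transition structure and to 2.33 Å after the step. The alkene carbons and the phosphorus atoms move along with these contacts. Before the step C1-C2 is 1.37 Å, at the transition state 1.42 Å, after the step 1.50 Å. Rh5-C1 is 2.13 Å in the transition structure and 2.05 Å after the step. At the transition state Rh5-P6 stands at 2.31 Å; it is 2.37 Å before the step and 2.23 Å after the step. Rh5-P4 is 2.26 Å before the step, 2.31 Å in the transition state and 2.36 Å after the step. C2-H5 is 1.19 Å after the step. The saddle-point length of C2-H5 is left out, as the method fixes it less well. At the end H5 and C2 are held by Rh5 in an agostic contact that is not drawn.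

The energies come next. OrbMol v2 imitates ωB97M-V/def2-TZVPD, and a small network taught at this level on like steps corrected the electronic energies. The electronic energies include no zero-point energy, while a hydrogen moves in this step. Barriers count from the starting form, as gas-phase electronic energy. The step carries a barrier of 6.5 kcal/mol. A single initial conformer lies behind the barrier. The step ends 1.6 kcal/mol above its start. The same path has a return barrier of 4.9 kcal/mol. Forms with the ligands rearranged were not computed.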